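I start with the drawing. The ring in `COc1ccc([C:5]2=[CH:4][CH2:6][C:7](=[O:3])[CH2:9]2)cc1` has five atoms. C5 carries the para-methoxyphenyl group and a double bond to C4. C7 carries the carbonyl oxygen O3. C6 is a methylene carbon between C4 and C7, and C9 is a methylene carbon between C5 and C7. The products are `[CH2:6]=[CH:4][C:5](=[CH2:9])c1ccc(OC)cc1` and carbon monoxide, `[C-:7]#[O+:3]`. I commit to the bookkeeping: C6-C7 breaks and C9-C7 breaks. C6-C4 rises to a double bond, C5-C9 rises to a double bond, and C4-C5 drops to a single bond. C7 leaves with O3.

From the structures one would expect a single concerted extrusion, with both bonds to C7 breaking in the same motion. The forecaster reasoned that those two sigma bonds would set the barrier, with only partial compensation from the new pi bonds and the carbon-oxygen triple bond. The forecaster expected the para-methoxyphenyl group to ease the barrier through conjugation with the new diene. The forecaster judged the electronic balance unfavourable, with two sigma bonds traded for one added pi bond and a stronger carbon-oxygen link. It expected the step to be uphill in electronic energy.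

Now I need a height. The level is ωB97M-V/def2-TZVP//B3LYP-D3(BJ)/def2-SVP in the gas phase and the energies are given in electronic energy, unless something else is named; a barrier is counted from the reactant at its lowest located minimum. The calculation finds a barrier in electronic energy above the reactant at its lowest located minimum at ωB97M-V/def2-TZVP//B3LYP-D3(BJ)/def2-SVP in the gas phase that comes to 57.0 kcal/mol. The blind forecast of 47.0 kcal/mol for the barrier in electronic energy above the reactant at its lowest located minimum at ωB97M-V/def2-TZVP//B3LYP-D3(BJ)/def2-SVP in the gas phase came out 10.0 kcal/mol too low.

I take the kinds of energy one at a time. Zero-point energy comes first: I write down a barrier in electronic energy with zero-point energy above the reactant at its lowest located minimum at ωB97M-V/def2-TZVP//B3LYP-D3(BJ)/def2-SVP in the gas phase that comes to 54.6 kcal/mol. The enthalpy of activation is the heat content of the saddle point minus that of the reactant, with vibrational, rotational and translational energy and the pressure-volume term counted in. For this extrusion, enthalpy brings a barrier in enthalpy above the reactant at its lowest located minimum at ωB97M-V/def2-TZVP//B3LYP-D3(BJ)/def2-SVP in the gas phase that comes to 54.9 kcal/mol. Then free energy in the harmonic treatment, where I note a barrier in free energy (harmonic, 1 atm) above the reactant at its lowest located minimum at ωB97M-V/def2-TZVP//B3LYP-D3(BJ)/def2-SVP in the gas phase that comes to 54.3 kcal/mol. I switch the low modes to Grimme's treatment and have a barrier in free energy (low modes after Grimme, 1 atm) above the reactant at its lowest located minimum at ωB97M-V/def2-TZVP//B3LYP-D3(BJ)/def2-SVP in the gas phase that comes to 54.3 kcal/mol. I keep that treatment, change the standard state and land on a barrier in free energy (low modes after Grimme, 1 M) above the reactant at its lowest located minimum at ωB97M-V/def2-TZVP//B3LYP-D3(BJ)/def2-SVP in the gas phase that comes to 54.3 kcal/mol.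

One question is left: the balance between the two sides. The calculation arrives at a reaction energy in electronic energy between the separate, relaxed molecules of the two sides at ωB97M-V/def2-TZVP//B3LYP-D3(BJ)/def2-SVP in the gas phase that comes to 26.7 kcal/mol. The blind forecast of 7.0 kcal/mol for the reaction energy in electronic energy between the separate, relaxed molecules of the two sides at ωB97M-V/def2-TZVP//B3LYP-D3(BJ)/def2-SVP in the gas phase came out 19.7 kcal/mol too low.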